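Take the drawing and see what sits where: `Cl[C:3]([CH:8]=[CH2:4])=[CH2:6].C/[N:1]=[CH:9]/c1ccncc1>>C[N:1]1[CH2:6][C:3](Cl)=[CH:8][CH2:4][C@H:9]1c1ccncc1`. A chlorine sits on C3, right next to the methylene end C6, and C8 links C3 to the other methylene end, C4. In the second molecule, a methyl group sits on N1 and a pyridine ring sits on C9. Which bonds must change? C4-C9 forms and C6-N1 forms. A six-membered ring closes. C8-C3 rises to a double bond, C4-C8 drops to a single bond, C3-C6 drops to a single bond, and C9-N1 drops to a single bond.

The step drawn here, read from left to right, is a hetero-Diels-Alder reaction of a diene with a heterodienophile.

How high should the climb be? The forecaster reasoned that an imine with a methyl group on nitrogen would be a sluggish partner. It expected the pyridine ring on C9 to help somewhat. It expected the chlorine on C3 to dampen reactivity slightly. It also expected the diene to pay a cost in reaching the right conformation. And where should the step end? The forecaster reasoned that trading pi bonds for new single bonds and closing a ring should take the step well downhill. It expected the strong carbon-nitrogen double bond to make the release smaller than in an all-carbon case.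

Now you need a convention: the level is ωB97M-V/def2-TZVP//B3LYP-D3(BJ)/def2-SVP in the gas phase, the energies are given in electronic energy and a barrier is counted from the separated molecules, unless something else is named. So how high is the climb? The calculation finds a barrier of 21.9 kcal/mol above the separated molecules, in electronic energy at ωB97M-V/def2-TZVP//B3LYP-D3(BJ)/def2-SVP in the gas phase. The blind forecast of 25.0 kcal/mol for the barrier in electronic energy above the separated molecules at ωB97M-V/def2-TZVP//B3LYP-D3(BJ)/def2-SVP in the gas phase proved 3.1 kcal/mol too high.

What happens if you keep the structures and change the method? One set of structures, the saddle point and the minima on both sides as optimised at B3LYP-D3(BJ)/def2-SVP, gives a barrier in electronic energy above the separated molecules in the gas phase of 14.2 kcal/mol at B3LYP-D3(BJ)/def2-SVP, 15.4 kcal/mol at PBE0-D3(BJ)/def2-TZVP, 18.2 kcal/mol at ωB97X-D/def2-SVP, 21.6 kcal/mol at ωB97X-D/def2-TZVP and 21.9 kcal/mol at ωB97M-V/def2-TZVP. Now read each method against the one that made the geometries. Set against B3LYP-D3(BJ)/def2-SVP, PBE0-D3(BJ)/def2-TZVP//B3LYP-D3(BJ)/def2-SVP raises the barrier, counted from the separated molecules, by 1.2 kcal/mol; both barriers are in electronic energy in the gas phase. Set against B3LYP-D3(BJ)/def2-SVP, ωB97X-D/def2-SVP//B3LYP-D3(BJ)/def2-SVP raises the barrier, counted from the separated molecules, by 4.0 kcal/mol; both barriers are in electronic energy in the gas phase. Set against B3LYP-D3(BJ)/def2-SVP, ωB97X-D/def2-TZVP//B3LYP-D3(BJ)/def2-SVP raises the barrier, counted from the separated molecules, by 7.4 kcal/mol; both barriers are in electronic energy in the gas phase.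

And the surroundings? Take the polar solvent model pair, then the toluene pair. The barrier, counted from the separated molecules, rises by 1.2 kcal/mol on the way from the gas phase into a conductor-like polarizable continuum model of acetonitrile, at B3LYP-D3(BJ)/def2-SVP, in electronic energy. The barrier, counted from the separated molecules, moves by 0.4 kcal/mol on the way from the gas phase into the SMD (solvation model based on density) continuum model of acetonitrile, at B3LYP-D3(BJ)/def2-SVP, in electronic energy: the two values count as about the same. The barrier, counted from the separated molecules, moves by 0.7 kcal/mol on the way from the gas phase into a conductor-like polarizable continuum model of toluene, at B3LYP-D3(BJ)/def2-SVP, in electronic energy: the two values count as about the same. The barrier, counted from the separated molecules, moves by 0.3 kcal/mol on the way from the gas phase into the SMD (solvation model based on density) continuum model of toluene, at B3LYP-D3(BJ)/def2-SVP, in electronic energy: the two values count as about the same.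

Where does the step lead? The path ends with a -31.2 kcal/mol reaction energy between the minima at the two ends of the path, in electronic energy at ωB97M-V/def2-TZVP//B3LYP-D3(BJ)/def2-SVP in the gas phase. The same path carries a -27.6 kcal/mol reaction energy between the minima at the two ends of the path, in electronic energy at B3LYP-D3(BJ)/def2-SVP in the gas phase. The calculation adds a -33.6 kcal/mol reaction energy between the separate, relaxed molecules of the two sides, in electronic energy at ωB97M-V/def2-TZVP//B3LYP-D3(BJ)/def2-SVP in the gas phase. The blind forecast of -31.0 kcal/mol for the reaction energy in electronic energy between the separate, relaxed molecules of the two sides at ωB97M-V/def2-TZVP//B3LYP-D3(BJ)/def2-SVP in the gas phase proved 2.6 kcal/mol too high.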